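`[H]/N=[C:5](/C)[CH:9](N)[CH2:7][OH:2]`

Which of the bonds C5-O2, C9-C5 and C7-O2 are made and which broken in `[H]/N=[C:5](/C)[CH:9](N)[CH2:7][OH:2]>>N[CH:9]=[CH2:7].[H]/N=[C:5](/C)[OH:2]`, and what barrier does this step carry? A class here gathers steps in which the same bonds change; in this step a carbon-oxygen bond forms, a carbon-carbon bond breaks, a carbon-oxygen bond breaks and a carbon-carbon single bond becomes a double bond; its fellow members are steps that start from one molecule, from two public data sets, recomputed here. The sorting looks at the changing bonds and at which of them share an atom, at nothing beyond in the molecule; the members hold up to 10 non-hydrogen atoms. The reactant `[H]/N=[C:5](/C)[CH:9](N)[CH2:7][OH:2]` is an open-chain imine with a hydroxyl group. C5 is the imine carbon: it bears a double bond to a nitrogen that carries one hydrogen, and a methyl group. C9 links C5 to C7 and bears an amino group and one hydrogen. C7 is a methylene carbon that bears the hydroxyl group, whose oxygen is O2. O2 is the atom that changes partner: C5-O2 forms and C7-O2 breaks. C9-C5 breaks as well, and the chain parts into two molecules. At the saddle point the reacting atoms C5, O2, C7 and C9 form a ring of four atoms. C9-C7 rises to a double bond, which gives aminoethene, `[CH2:7]=[CH:9]N`, with the amino group on C9 and a methylene end at C7. The other product, `[H]/N=[C:5](/C)[OH:2]`, is acetimidic acid, in which C5 now bears the hydroxyl group O2. Gas phase, electronic energies, barriers from the minimum at the reactant end of the path; the geometries come from B3LYP-D3(BJ)/def2-SVP. At M06-2X/def2-TZVP this step's barrier is 80.1 kcal/mol, at ωB97M-V/def2-TZVP 78.1 kcal/mol: a move by -2.0 kcal/mol. That move has a median of -2.2 kcal/mol in its class (343 steps computed alike) and runs from -3.1 kcal/mol to -0.5 kcal/mol in eight of ten: this step lies inside that span. What carries over to a next step computed alike is the barrier at M06-2X/def2-TZVP plus the class's median, with an allowance of 1.7 kcal/mol, as an estimate of the barrier at ωB97M-V/def2-TZVP: in the class itself that held for eight of ten or more of the steps. This step's own two misses: 2.0 kcal/mol with nothing added, 0.2 kcal/mol with the median added (77.9 kcal/mol against 78.1 kcal/mol); the second is within the allowance. This step is itself among the 343 steps counted.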